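How high is the barrier for this step? I turn to the drawing.

`[Pd+:5](<-[P:3](C(C)(C)C)(C(C)(C)C)C)(<-[OH:6][B-:1](O)([c:4]1cccs1)O)[c:2]1nc(-c2ccc(cc2)F)nc2n(-c3ccccc3)c(=O)sc12>>[Pd:5](<-[P:3](C(C)(C)C)(C(C)(C)C)C)([c:4]1cccs1)([c:2]1nc(nc2n(-c3ccccc3)c(sc21)=O)-c1ccc(cc1)F)<-[OH:6][B:1](O)O`

Both geometries and energies were obtained with a neural network potential named OrbMol v2.

I read the start first. Pd5 carries di-tert-butylmethylphosphine through P3. Pd5 also holds C2 of a fused ring system. That system joins a six-membered ring with two nitrogens to a five-membered ring with sulfur, nitrogen and a carbonyl group. A fluorophenyl group sits on the six-membered ring, and a phenyl group sits on the ring nitrogen of the five-membered ring. Pd5 also holds O6, a hydroxyl oxygen of a borate. B1 carries three hydroxyl groups and C4 of a thienyl ring. Pd5 bears a positive charge and B1 a negative one.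

In the end drawing, C4 sits on Pd5. B1 holds its three hydroxyl groups, and O6 stays on Pd5. Both charges are gone. The thienyl group is the traveller. What happens here is an aryl transfer from boron to palladium (a transmetalation).

At the start C4 is bound to B1 and already reaches the fourth site on Pd5. Pd5-C4 forms and C4-B1 breaks.

Now I ask what the drawing leaves open. How do the groups sit round Pd5 at the top of the climb? Around Pd5, C4 faces P3 and O6 faces C2 in the transition state. How far along are the two changing bonds? Pd5-C4 is 2.34 Å before the step, 2.11 Å at the saddle point and 2.04 Å after the step. C4-B1 is 1.65 Å before the step and 2.03 Å at the transition state. What happens to the link between boron and its oxygen on palladium? B1-O6 runs from 1.54 Å before the step to 1.48 Å in the transition state and to 1.40 Å after the step. What does the phosphine do meanwhile? Pd5-P3 moves from 2.29 Å through 2.34 Å at the saddle to 2.40 Å. What about the fused ring system on palladium? Pd5-C2 passes from 1.96 Å through 1.96 Å at the saddle to 1.95 Å. The angle C2-Pd5-O6 runs from 167° before the step to 166° in the transition structure and to 173° after the step.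

I still need the energies, and I want their frame first. The potential approximates ωB97M-V in def2-TZVPD. I take the profile in order. Values are gas-phase electronic energy, measured from the starting minimum. I find a climb of 10.3 kcal/mol to the saddle point. The path began from one initial conformer. I follow the path on to its end. The step ends 6.6 kcal/mol below its start. I also note a barrier of 16.9 kcal/mol for the way back. I stop at the end drawing. No further arrangement of the groups round palladium was computed.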